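An ester group sits on each of the two carbons that react, in the step `COC(=O)[CH:4]=[N+:9]=[N-:1].COC(=O)[C:7]#[N:6]>>COC(=O)[C@H:4]1[N:9]=[N:1][N:6]=[C:7]1C(=O)OC`. The step drawn here, read from left to right, is a 1,3-dipolar cycloaddition of a diazo compound to a nitrile. The diazo compound is `COC(=O)[CH:4]=[N+:9]=[N-:1]`: C4 carries one hydrogen and a methyl ester group and is double-bonded to N9, which bears the formal plus charge, with N1 at the end of the chain bearing the formal minus charge. The nitrile is `COC(=O)[C:7]#[N:6]`: its carbon C7 carries a methyl ester group and is triple-bonded to the terminal nitrogen N6. Two bonds form, both between the molecules: C4-C7 joins the two carbons and N1-N6 joins the two nitrogen ends. C4-N9 drops to a single bond, and C7-N6 drops to a double bond. The product `COC(=O)[C:7]1=[N:6][N:1]=[N:9][C@@H:4]1C(=O)OC` is a five-membered ring of C4, N9, N1, N6 and C7, with three nitrogens in a row and no formal charges. C4 is now a stereocentre, bearing a hydrogen and an ester group, and C7 bears the other ester group. On geometries from B3LYP-D3(BJ)/def2-SVP throughout: electronic energies in the gas phase, with barriers from the separated molecules. At B3LYP-D3(BJ)/def2-SVP this step's barrier is 15.6 kcal/mol, at B3LYP-D3(BJ)/def2-TZVP 19.2 kcal/mol: a move by +3.6 kcal/mol. The 55 steps of its class computed alike show +3.5 kcal/mol in the median for that change, eight of ten between +2.4 kcal/mol and +7.0 kcal/mol: this step lies inside that span. Take the barrier at B3LYP-D3(BJ)/def2-SVP of a next step computed alike and add the median of its class; the barrier at B3LYP-D3(BJ)/def2-TZVP should lie within 3.5 kcal/mol of that: of the steps counted, eight of ten or more bear that out. On this step itself the barrier at B3LYP-D3(BJ)/def2-SVP lies 3.6 kcal/mol from the one at B3LYP-D3(BJ)/def2-TZVP; the median added brings it to 19.1 kcal/mol, 0.1 kcal/mol away: within the allowance. This step does not belong to the 55 steps counted.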